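`C=[CH:8][C:3](O)(N(C)N)[OH:9]`

Look at the bonds that have to change. C8-H9 forms, while O9-H9 breaks and C3-C8 breaks, and C3-O9 rises to a double bond. The whole step reads `C=[CH:8][C:3](O)(N(C)N)[OH:9]>>C=[CH2:8].CN(N)[C:3](O)=[O:9]`.

Now read the reactant, `C=[CH:8][C:3](O)(N(C)N)[OH:9]`, with me. C3 is a carbon with four single bonds: one to the vinyl carbon C8, one to a hydroxyl oxygen that stays as it is, one to the nitrogen that bears a methyl group and an amino group, and one to O9, which holds H9. What are the products? Ethene, `C=[CH2:8]`, which takes the former H9 on C8, and `CN(N)[C:3](=[O:9])O`, in which C3 keeps its nitrogen and its hydroxyl group and is doubly bonded to O9. Count the reacting atoms: C3, C8, H9 and O9. They form a ring of four atoms at the transition state.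

That leaves you with questions. How long are the three bonds at the saddle point? How far has each come? How high is the barrier, and which side has the greater energy?

The energies are electronic energies at B3LYP-D3/TZVP in the gas phase, each side as the set optimised it, each molecule on its own: the energies and the saddle point come from the RGD1 data set, which assigned the saddle point to this reaction with a trained classifier and reports no path followed from it at a DFT level. Ours are the bond orders (Wiberg, IAO basis) and the IAO charges, at B3LYP-D3(BJ)/def2-SVP on the set's geometries.

Take the geometry to begin with. The optimised saddle point has C8-H9 at 1.69 Å and O9-H9 at 1.08 Å and C3-C8 at 2.37 Å at the transition state. Which bond has changed by the greatest share? On the carbon-carbon bond and the new bond to hydrogen: at the transition state, C3-C8 is further along than C8-H9. In shares, C3-C8 has made 78% of its change in bond order at the transition state, and C8-H9 has made 27% of its change in bond order. And the hydroxyl bond? Here O9-H9 has made 37% of its change in bond order, and the bond order of C3-C8 at the transition state, 0.21, is smaller than that of O9-H9, 0.54. What about the oxygen's bond to C3? The calculation finds a C3-O9 bond order of 1.12 at the transition state. Where does that place the saddle point between the two sides? Averaged over the bonds, the three forming and breaking bonds have made 47% of their change in bond order on average, and this is a central transition state.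

Now the energies. The climb comes out as a 60.0 kcal/mol barrier above the reactant. How do the two sides compare? The computed balance is a -13.2 kcal/mol reaction energy. And the way back, ethene adding to the acid? That direction faces a 73.2 kcal/mol reverse barrier above the separate products.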